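Start with what you can read off the drawing: `CC(=O)[C:4]#[N+:8][S-:1].C[CH:2]=[O:7]>>CC(=O)[C:4]1=[N:8][S:1][O:7][C@H:2]1C`. What sits at the reacting atoms? In `CC(=O)[C:4]#[N+:8][S-:1]`, C4 carries an acetyl group and is triply bonded to N8; N8 bears a formal positive charge, and the terminal S1 bears a formal negative charge. In `C[CH:2]=[O:7]`, C2 carries a methyl group and a hydrogen and is doubly bonded to O7. The step drawn here, read from left to right, is a 1,3-dipolar cycloaddition of a nitrile sulfide to a carbonyl group. This way round is one of two ways in which these two partners could add; calculation alone does not settle which way such partners take in an experiment. Which bonds change between these labelled atoms? C4-C2 forms, joining the two carbons, and S1-O7 forms, joining sulfur to the carbonyl oxygen. C4-N8 drops to a double bond, and C2-O7 drops to a single bond. What is new in the product, `CC(=O)[C:4]1=[N:8][S:1][O:7][C@H:2]1C`? It has a five-membered ring of C4, N8, S1, O7 and C2, both formal charges are gone, and C2, now singly bonded to C4 and O7, is a stereocentre drawn in one configuration. Both barriers count from the separated molecules, at B3LYP-D3(BJ)/def2-SVP, with geometries and harmonic frequencies of that level, as ideal gases at 298.15 K and 1 atm each; in this class two molecules meet at the saddle point. Three terms lead from the electronic barrier to the free energy of activation: zero-point energy, thermal enthalpy, and minus the temperature times the entropy, each as a change. The electronic barrier of this step, 11.2 kcal/mol, becomes 25.4 kcal/mol in free energy: the correction amounts to +14.2 kcal/mol. +13.7 kcal/mol is the entropy term by itself: where two molecules moved and turned freely, one unit does so at the saddle point, and the rest has become vibration. Among 52 steps of this class the correction runs from +12.3 kcal/mol to +15.1 kcal/mol in four cases of five, with +13.8 kcal/mol as its median; the step told here lies inside that range. The rule to carry over: electronic barrier plus 13.8 kcal/mol gives the barrier in free energy, within 1.5 kcal/mol for at least four in five counted steps. This step's own sum, 25.0 kcal/mol, misses the computed 25.4 kcal/mol by 0.4 kcal/mol: inside the margin.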